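`O[C:4]1=C[C:5](O)=[C:8](O)[C:9]1=[O:1]`

Four atoms carry the bond changes of this step, C4, C5, C8 and C9, and at the saddle point these reacting atoms form a ring of four. The reactant `O[C:4]1=C[C:5](O)=[C:8](O)[C:9]1=[O:1]` is a cyclopentadienone with three hydroxyl groups: C9 is the carbonyl carbon, bonded to O1 and, within the carbocycle, to C4 on one side and to C8 on the other. C8 is doubly bonded to C5, and each of C4, C5 and C8 bears a hydroxyl group. In the product `O[C:4]1=C[C:5]1(O)[C:8](O)=[C:9]=[O:1]` the carbocycle has been contracted. C9-C4 breaks, which releases the carbonyl carbon from the ring. C5-C4 forms, and with the unlabelled ring carbon between them these two atoms now make up a cyclopropene. C8-C5 drops to a single bond, and C8-C9 rises to a double bond, so that C8, C9 and O1 stand as a hydroxy-substituted ketene unit attached to C5.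

The drawn structures thus define what happens. They leave open how high the saddle point lies, how the product compares in energy with the reactant, and how far either number depends on the level at which it is evaluated. The saddle point and the minima on both sides were optimised once, and the other levels enter as single points on those structures. Throughout, energies are given in electronic energy at B3LYP-D3(BJ)/def2-SVP in the gas phase, unless something else is named, and a barrier is counted from the minimum at the reactant end of the path.

At the level of the geometries, the calculation finds a 79.7 kcal/mol barrier in electronic energy above the minimum at the reactant end of the path at B3LYP-D3(BJ)/def2-SVP in the gas phase. The ketene product is reached with a reaction energy in electronic energy between the minima at the two ends of the path at B3LYP-D3(BJ)/def2-SVP in the gas phase that comes to 67.8 kcal/mol.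

What does the dispersion term contribute? Leaving it out gives a 79.5 kcal/mol barrier in electronic energy above the minimum at the reactant end of the path at B3LYP/def2-SVP//B3LYP-D3(BJ)/def2-SVP in the gas phase, and at B3LYP-D3(BJ)/def2-SVP, in electronic energy, the D3(BJ) dispersion term moves the barrier, counted from the minimum at the reactant end of the path, by 0.2 kcal/mol, which counts as about the same. The companion value for the two minima is a reaction energy in electronic energy between the minima at the two ends of the path at B3LYP/def2-SVP//B3LYP-D3(BJ)/def2-SVP in the gas phase that comes to 67.0 kcal/mol.

The next level in the series yields a 76.5 kcal/mol barrier in electronic energy above the minimum at the reactant end of the path at M06-2X/def2-TZVP//B3LYP-D3(BJ)/def2-SVP in the gas phase. Against the reference, going from B3LYP-D3(BJ)/def2-SVP to M06-2X/def2-TZVP//B3LYP-D3(BJ)/def2-SVP, in electronic energy in the gas phase, lowers the barrier, counted from the minimum at the reactant end of the path, by 3.2 kcal/mol. For the two end points this evaluation returns a reaction energy in electronic energy between the minima at the two ends of the path at M06-2X/def2-TZVP//B3LYP-D3(BJ)/def2-SVP in the gas phase that comes to 60.2 kcal/mol.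

The remaining level provides a 78.0 kcal/mol barrier in electronic energy above the minimum at the reactant end of the path at ωB97M-V/def2-TZVP//B3LYP-D3(BJ)/def2-SVP in the gas phase, alongside a reaction energy in electronic energy between the minima at the two ends of the path at ωB97M-V/def2-TZVP//B3LYP-D3(BJ)/def2-SVP in the gas phase that comes to 63.6 kcal/mol. As for the shift in this case, going from B3LYP-D3(BJ)/def2-SVP to ωB97M-V/def2-TZVP//B3LYP-D3(BJ)/def2-SVP, in electronic energy in the gas phase, lowers the barrier, counted from the minimum at the reactant end of the path, by 1.7 kcal/mol.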